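Two bonds have to break in `COC(=O)[C:8]1=[C:7](F)[C@H:5]2O[C@@H:3]1[CH:4]=[CH:1]2>>COC(=O)[c:8]1[c:7](F)[cH:5]o[cH:3]1.[CH:1]#[CH:4]`: C1-C5 and C3-C4. No bond forms as drawn, and the remaining changes are changes of order. C5-C7 and C8-C3 gain double-bond character, C7-C8 drops to a single bond, and C4-C1 rises to a triple bond. The oxygen joined to C3 and C5 stays on both atoms, and a five-membered ring remains, with fluorine on C7 and the ester group on C8.

As drawn, from left to right, this step is a retro-Diels-Alder loss of an alkyne from a 7-oxanorbornadiene to a furan.

A careful reader asks what stands behind any barrier quoted for this step. Where were the structures found? The saddle point and the minima on both sides were optimised at B3LYP-D3(BJ)/def2-SVP, and every other level here is a single point on those geometries. So three questions are open. How high is the saddle point at each level? What separates the two sides in energy at each level? How far does each barrier lie from the one at the geometry's own level?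

What follows is electronic energy at B3LYP-D3(BJ)/def2-SVP in the gas phase wherever nothing else is named, with each barrier counted from the reactant at its lowest located minimum.

Start with the height of the saddle point. The geometry's own level yields a barrier of 38.7 kcal/mol in electronic energy above the reactant at its lowest located minimum at B3LYP-D3(BJ)/def2-SVP in the gas phase. The first single point returns a barrier of 41.1 kcal/mol in electronic energy above the reactant at its lowest located minimum at B3LYP/6-31G(d)//B3LYP-D3(BJ)/def2-SVP in the gas phase. Next comes a barrier of 43.0 kcal/mol in electronic energy above the reactant at its lowest located minimum at M06-2X/6-31G(d)//B3LYP-D3(BJ)/def2-SVP in the gas phase. The following single point gives a barrier of 40.2 kcal/mol in electronic energy above the reactant at its lowest located minimum at M06-2X/6-311+G(d,p)//B3LYP-D3(BJ)/def2-SVP in the gas phase. Then stands a barrier of 44.5 kcal/mol in electronic energy above the reactant at its lowest located minimum at PBE0-D3(BJ)/def2-SVP//B3LYP-D3(BJ)/def2-SVP in the gas phase. The series closes with a barrier of 43.6 kcal/mol in electronic energy above the reactant at its lowest located minimum at ωB97M-V/def2-TZVP//B3LYP-D3(BJ)/def2-SVP in the gas phase.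

Now the two sides of the step, in the same order. The geometry's own level yields a reaction energy in electronic energy between the separate, relaxed molecules of the two sides at B3LYP-D3(BJ)/def2-SVP in the gas phase that comes to 18.8 kcal/mol. The first single point returns a reaction energy in electronic energy between the separate, relaxed molecules of the two sides at B3LYP/6-31G(d)//B3LYP-D3(BJ)/def2-SVP in the gas phase that comes to 16.8 kcal/mol. Next comes a reaction energy in electronic energy between the separate, relaxed molecules of the two sides at M06-2X/6-31G(d)//B3LYP-D3(BJ)/def2-SVP in the gas phase that comes to 22.1 kcal/mol. The following single point gives a reaction energy in electronic energy between the separate, relaxed molecules of the two sides at M06-2X/6-311+G(d,p)//B3LYP-D3(BJ)/def2-SVP in the gas phase that comes to 18.0 kcal/mol. Then stands a reaction energy in electronic energy between the separate, relaxed molecules of the two sides at PBE0-D3(BJ)/def2-SVP//B3LYP-D3(BJ)/def2-SVP in the gas phase that comes to 28.1 kcal/mol. The series closes with a reaction energy in electronic energy between the separate, relaxed molecules of the two sides at ωB97M-V/def2-TZVP//B3LYP-D3(BJ)/def2-SVP in the gas phase that comes to 20.3 kcal/mol.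

That leaves the third question, how far each barrier lies from the one at the geometry's own level. To begin, going from B3LYP-D3(BJ)/def2-SVP to B3LYP/6-31G(d)//B3LYP-D3(BJ)/def2-SVP, in electronic energy in the gas phase, raises the barrier, counted from the reactant at its lowest located minimum, by 2.4 kcal/mol. Next, going from B3LYP-D3(BJ)/def2-SVP to M06-2X/6-31G(d)//B3LYP-D3(BJ)/def2-SVP, in electronic energy in the gas phase, raises the barrier, counted from the reactant at its lowest located minimum, by 4.3 kcal/mol. In the same way, going from B3LYP-D3(BJ)/def2-SVP to M06-2X/6-311+G(d,p)//B3LYP-D3(BJ)/def2-SVP, in electronic energy in the gas phase, raises the barrier, counted from the reactant at its lowest located minimum, by 1.5 kcal/mol. Then, going from B3LYP-D3(BJ)/def2-SVP to PBE0-D3(BJ)/def2-SVP//B3LYP-D3(BJ)/def2-SVP, in electronic energy in the gas phase, raises the barrier, counted from the reactant at its lowest located minimum, by 5.8 kcal/mol. Finally, going from B3LYP-D3(BJ)/def2-SVP to ωB97M-V/def2-TZVP//B3LYP-D3(BJ)/def2-SVP, in electronic energy in the gas phase, raises the barrier, counted from the reactant at its lowest located minimum, by 4.9 kcal/mol.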